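`O=c1o[cH:1][cH:2][cH:7][cH:3]1.C1CC1[CH:6]=[CH2:8]>>O=C1O[C@@H:1]2[CH:2]=[CH:7][C@H:3]1[C@@H:6](C1CC1)[CH2:8]2`

`O=c1o[cH:1][cH:2][cH:7][cH:3]1.O=C(C(F)(F)F)[CH:6]=[CH2:8]>>O=C1O[C@@H:1]2[CH:2]=[CH:7][C@H:3]1[C@@H:6](C(=O)C(F)(F)F)[CH2:8]2`

Read from left to right, both reactions drawn here are of one class: each is a Diels-Alder reaction of a 2-pyrone with an alkene.

The pyrone is the same in both reactions, and so are the atoms that react. It's a six-membered ring of five carbons and one oxygen, with a carbonyl group on a carbon next to that oxygen. Walk round from the ring oxygen: C1, C2, C7, C3, then the carbonyl carbon, which closes back onto the oxygen. So C1 is bonded to the ring oxygen, C3 to the carbonyl carbon, and these two are the ends of the diene stretch. The partner each time is an alkene with the double bond C6-C8, where C8 is the bare methylene end and C6 carries the substituent.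

Two bonds form in each reaction: C3-C6 and C1-C8. No bond breaks. C7-C2 rises to a double bond, while C3-C7, C2-C1 and C6-C8 each drop to a single bond.

The one group that changes is the substituent on C6, so it sits directly on an atom that takes on a new bond, C3-C6. In the cyclopropyl member it's a saturated ring of three carbons. In the trifluoroacetyl member it's a ketone carbonyl, its carbon bonded to C6 and bearing a trifluoromethyl group.

The products are bridged bicyclic lactones with C1 and C3 as bridgeheads. Three bridges link them: C7-C2, C6-C8, and the lactone's carbonyl carbon and ring oxygen.

The barriers are given in electronic energy, in the gas phase; gaps of 1.0 kcal/mol or less are left uncalled; the energies at both levels rest on the geometries optimised at B3LYP-D3(BJ)/def2-SVP; the two barriers have the same kind of zero: the separated molecules.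

The barriers at B3LYP-D3(BJ)/def2-SVP are 16.4 kcal/mol for the cyclopropyl member and 8.3 kcal/mol for the trifluoroacetyl member: the trifluoroacetyl member has the lower barrier, by 8.1 kcal/mol.

The cyclopropyl member's barrier stands at 20.4 kcal/mol and the trifluoroacetyl member's at 14.1 kcal/mol at ωB97M-V/def2-TZVP: the two lie 6.3 kcal/mol apart, and the trifluoroacetyl member has the lower barrier.

From B3LYP-D3(BJ)/def2-SVP to ωB97M-V/def2-TZVP the cyclopropyl member's barrier moves by +4.0 kcal/mol and the trifluoroacetyl member's by +5.8 kcal/mol; taken as the trifluoroacetyl member's barrier less the cyclopropyl member's, the gap is -8.1 kcal/mol at B3LYP-D3(BJ)/def2-SVP and -6.3 kcal/mol at ωB97M-V/def2-TZVP, a move of 1.8 kcal/mol.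

Across 178 counted pairs of 125 reactions in this class, a barrier's move has a median size of 4.4 kcal/mol, a gap's move one of 0.5 kcal/mol, and eight of ten gaps move by no more than 1.1 kcal/mol; counted over the 128 pairs whose gap is called at B3LYP-D3(BJ)/def2-SVP: the same order at ωB97M-V/def2-TZVP in 114, the other order in 1, too close to call in 13; the count takes in this pair too.

With a further pair of the class in view, take the gap at B3LYP-D3(BJ)/def2-SVP as the estimate of the gap at ωB97M-V/def2-TZVP, usually to within 1.1 kcal/mol; against a gap's 0.5 kcal/mol, a barrier's own median move is 4.4 kcal/mol: twice as much or more; these numbers are on the change of level alone, not on how true either level is.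

This pair's gap moves by 1.8 kcal/mol, beyond the allowance of 1.1 kcal/mol; the trifluoroacetyl member has the lower barrier at B3LYP-D3(BJ)/def2-SVP and at ωB97M-V/def2-TZVP alike: the order holds.

How often such an estimate holds was counted on some computed cases of the class; for further cases it may hold less often.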